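Notes to self on this step. The forecaster saw the structures, the bonds that change, the level, the medium and what was asked. It saw no number of the calculation.

The step as drawn is `CCC[C@H](C)[CH:2]=[O+:6][BH-:8](C)C>>CCC[C@H](C)[CH2:2][O:6][B:8](C)C`. As drawn, from left to right, this step is a hydride shift from boron to carbon in the Lewis adduct of a borane and a carbonyl compound.

Reading the drawing: in the reactant O6 is bonded to B8 and doubly bonded to C2. O6 carries the formal positive charge and B8 the formal negative one. B8 also holds H8 and two methyl groups. C2 holds one hydrogen of its own and a carbon that bears a methyl group and a propyl group. In the product the former H8 is on C2, C2-O6 drops to a single bond, and B8 is neutral, with its two methyl groups and O6 as its neighbours. So H8-C2 forms and B8-H8 breaks. The hydrogen has to travel from B8 to C2, and O6 is the atom joining those two.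

The forecaster reasoned that the hydrogen on B8 was hydridic. It reasoned that coordination of O6 to B8 drained electron density from C2 and made C2 strongly electrophilic. The forecaster thought the two methyl groups on B8 would push density onto H8 and favour its release. It judged that the alkyl branch next to C2 would be mildly donating and would do little to slow the transfer. It thought no conjugation would stabilise the carbonyl against attack. The forecaster pictured H8 migrating from B8 to C2 across a cyclic arrangement of B8, O6, C2 and H8. It judged that cyclic arrangement to be the main cost of the step. The forecaster inferred the height of the barrier from that cost. It reasoned that a weak boron-hydrogen bond and a carbonyl pi bond would be traded for a strong carbon-hydrogen bond and a very strong boron-oxygen bond. The forecaster argued that this trade would release a great deal of energy. A step that strongly downhill should have an early transition state. H8 should then still be close to B8 and distant from C2 at that point. The forecaster expected B8-H8 to be stretched moderately from its normal value.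

Now the calculation. It locates a saddle point with a single imaginary frequency of 273i cm-1, and the path runs in one stage. Which atoms carry the motion there? H8-C2 makes up 97% of the stretching of the two forming and breaking bonds in the imaginary mode, and B8-H8 makes up 3% of the stretching of the two forming and breaking bonds in the imaginary mode.

How far does the hydrogen sit from each partner? On the boron side the optimised structures have B8-H8 measuring 1.23 Å at the reactant end of the path, then B8-H8 measuring 1.26 Å at the transition state. The forecast of 1.33 Å for B8-H8 was 0.07 Å too long, which counts as a hit. For the new bond on carbon, the calculation has H8-C2 measuring 1.10 Å at the product end of the path and H8-C2 measuring 1.94 Å at the transition state. The forecast of 1.50 Å for H8-C2 was 0.44 Å too short.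

How high is the step, and how much does it release? Unless the sentence names something else, read every energy as electronic energy at ωB97X-D/def2-TZVP on geometries from B3LYP-D3(BJ)/def2-SVP in the gas phase and every barrier as measured from the reactant at its lowest located minimum. The two minima come out with a -44.5 kcal/mol reaction energy in electronic energy between the reactant and the product, each at its lowest located minimum at ωB97X-D/def2-TZVP//B3LYP-D3(BJ)/def2-SVP in the gas phase. For the climb, one set of structures, the saddle point and the minima on both sides as optimised at B3LYP-D3(BJ)/def2-SVP, gives a barrier in electronic energy above the reactant at its lowest located minimum in the gas phase of 13.4 kcal/mol at B3LYP-D3(BJ)/def2-SVP, 13.2 kcal/mol at B3LYP-D3(BJ)/6-31G(d), 12.4 kcal/mol at PBE0-D3(BJ)/def2-SVP, 12.7 kcal/mol at ωB97M-V/def2-TZVP and 12.7 kcal/mol at ωB97X-D/def2-TZVP. The blind forecast of 11.0 kcal/mol for the barrier in electronic energy above the reactant at its lowest located minimum at ωB97X-D/def2-TZVP//B3LYP-D3(BJ)/def2-SVP in the gas phase was 1.7 kcal/mol too low, which counts as a hit.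

What do the electrons do meanwhile? The charges are IAO charges and the bond orders are of Wiberg's kind, in the IAO basis, at B3LYP-D3(BJ)/def2-SVP. The saddle point has H8-C2 with a bond order of 0.09 at the transition state and B8-H8 with a bond order of 0.80. The two bonds to O6 appear as C2-O6 with a bond order of 1.53 and B8-O6 with a bond order of 0.40. Charges go best in pairs, atom by atom. The moving hydrogen has -0.07 e on H8 at the reactant end of the path and -0.02 e on H8 at the transition state. Boron has 0.08 e on B8 at the reactant end of the path and 0.16 e on B8 at the transition state. Carbon has 0.30 e on C2 at the reactant end of the path and 0.31 e on C2 at the transition state.

How far have the two changing bonds come by that point? H8-C2 has covered 10% of the way to its product bond order, and B8-H8 has covered 15% of the way to its product bond order. On average the two forming and breaking bonds stand at 12% of their change in bond order. The blind forecast that the transition state would be early holds: this is an early transition state.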